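The question is which bonds change in the step `CC[N+:3](=[CH2:8])[O-:1].COC[N:9]=[CH2:5]>>CC[N:3]1[CH2:8][N:9](COC)[CH2:5][O:1]1` and what barrier the calculation finds for it. The step drawn here, read from left to right, is a 1,3-dipolar cycloaddition of a nitrone to an imine. In the nitrone, N3 bears an ethyl group and a formal positive charge; it is double-bonded to the methylene carbon C8 and single-bonded to O1, which bears a formal negative charge. In the imine, N9 bears a methoxymethyl group and is double-bonded to the methylene carbon C5. Neither C8 nor C5 carries any substituent beyond its two hydrogens. Two bonds form: C8-N9 forms between the nitrone's carbon and the imine's nitrogen, and O1-C5 forms between the nitrone's oxygen and the imine's carbon. C8-N3 drops to a single bond, and N9-C5 drops to a single bond. At the saddle point the reacting atoms form a ring of five atoms, and the arrangement is exo. The product is a neutral five-membered ring in which C8 stands between N3 and N9, and C5 between N9 and O1. All barriers rest on electronic energies from B3LYP-D3(BJ)/def2-SVP; each barrier stands above the separated molecules; the geometries are those optimised in the gas phase, and a solvent model enters by single-point energies on them. This step's barrier is 11.5 kcal/mol in a conductor-like polarizable continuum model of acetonitrile and 10.0 kcal/mol in the SMD (solvation model based on density) continuum model of acetonitrile; the shift with the change of model is -1.5 kcal/mol. In the class as counted, 67 steps, the median of the shifts is -1.1 kcal/mol, and -1.7 kcal/mol to -0.6 kcal/mol is the span of eight in ten; this step, itself not counted, lies within that span. If a further step of this class is in question, take 1.1 kcal/mol off the value in the conductor-like model of acetonitrile, and the result estimates that step's barrier in the SMD model of acetonitrile; that estimate has a margin of 0.6 kcal/mol, the span's greatest distance from the median; no error of a continuum model is in that margin, only the spread of the shift; the margin of this class is larger than half of its median shift (0.6 kcal/mol against 1.1 kcal/mol): in eight of ten counted steps the barrier shifts the same way, by -1.7 kcal/mol at one end and -0.6 kcal/mol at the other, so the class gives the direction and not the size. For the step at hand, 11.5 kcal/mol less 1.1 kcal/mol gives 10.4 kcal/mol, beside 10.0 kcal/mol computed in the SMD model of acetonitrile; the two lie 0.4 kcal/mol apart, inside the margin; with nothing taken off the gap would be 1.5 kcal/mol.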